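Take the structures as drawn, and start with the groups on and next to the reacting atoms: `C[C:9]1=[C:3](Oc2ccccc2)[CH2:4][S:2](=O)(=O)[CH2:6]1>>C[C:9]([C:3](Oc1ccccc1)=[CH2:4])=[CH2:6].O=[S:2]=O`. As drawn, from left to right, this step is a cheletropic loss of sulfur dioxide from a 3-sulfolene to a diene.

What do you see in the reactant, `C[C:9]1=[C:3](Oc2ccccc2)[CH2:4][S:2](=O)(=O)[CH2:6]1`? You see one ring of five atoms: S2, C4, C3, C9 and C6. S2 carries two oxygens, each doubly bonded, and neither of them bears a label. C4 and C6 are methylene carbons, and each stands between S2 and one end of the ring's carbon-carbon double bond. That double bond is C3-C9. Which groups sit on it? C3 bears a phenoxy group, joined through its oxygen, and C9 bears a methyl group. The two ends of the double bond carry different groups, so C4 and C6 are different positions: C4 is next to the carbon with the phenoxy group, C6 next to the carbon with the methyl group.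

Which bonds change? Two bonds break, C4-S2 and C6-S2, and these are the only two bonds from S2 to carbon. S2 departs with its two oxygens as sulfur dioxide, `O=S=O`. The other three changes lie along the carbon chain C4, C3, C9, C6. C4-C3 rises to a double bond. C9-C6 rises to a double bond. C3-C9 drops to a single bond. What is new in the organic product, `[CH2:6]=[C:9](C)[C:3](=[CH2:4])Oc1ccccc1`? It is an open chain with two double bonds, each ending in a methylene carbon, C4 or C6, that now bears no sulfur. C3 keeps the phenoxy group and C9 the methyl group.

The geometries come from B3LYP-D3(BJ)/def2-SVP; the barriers, electronic energies in the gas phase, count from the reactant at its lowest located minimum. +5.4 kcal/mol: by so much this step's barrier moves from B3LYP-D3(BJ)/def2-SVP, 19.5 kcal/mol, to B3LYP-D3(BJ)/def2-TZVP, 24.9 kcal/mol. Of its class 477 steps are computed alike: for them that move has a median of +5.2 kcal/mol, and eight of ten lie between +3.7 kcal/mol and +6.3 kcal/mol: this step lies inside that span. What to allow for on a next step of this class computed alike: 1.5 kcal/mol around the barrier at B3LYP-D3(BJ)/def2-SVP with the class's median added, as in eight of ten or more of these steps. Tried on this step: 24.7 kcal/mol expected, 24.9 kcal/mol found at B3LYP-D3(BJ)/def2-TZVP: off by 0.2 kcal/mol, inside the allowance. B3LYP-D3(BJ)/def2-TZVP puts this step's barrier too low: on the same geometries ωB97M-V/def2-TZVP gives 33.9 kcal/mol.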